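In `CC[c:5]1o[cH:8][cH:9][cH:6]1.Fc1cccc([CH:2]=[O:3])c1>>CC[C@:5]12O[C@H:8]([CH:9]=[CH:6]1)[O:3][C@@H:2]2c1cccc(F)c1` two bonds have to be made, C5-C2 and C8-O3. The drawing shows no bond that breaks outright. Instead, C2-O3 drops to a single bond, C5-C6 and C9-C8 each drop to a single bond, and C6-C9 rises to a double bond. The furan `CC[c:5]1[cH:6][cH:9][cH:8]o1` has a ring of five atoms, four carbons and one oxygen, and it offers the two carbons next to that oxygen, C5 and C8. The aldehyde `[O:3]=[CH:2]c1cccc(F)c1` offers the two atoms of its carbonyl group, C2 and O3. C5 bonds to the carbon C2, and C8 bonds to the oxygen O3, while C6 and C9 keep their hydrogens and take no new bond to the aldehyde. In the product `CC[C@:5]12[CH:6]=[CH:9][C@H:8]([O:3][C@@H:2]1c1cccc(F)c1)O2` three paths link C5 and C8: the old ring oxygen alone, the pair C6 and C9 with the double bond between them, and the new pair C2 and O3. C5, C8 and C2 are stereocentres in every product as drawn. In all five members the reacting atoms C5, C6, C9, C8, O3 and C2 form a ring of six atoms at the transition state.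

The aldehyde is the same throughout. C2 carries one hydrogen and the benzene ring, and on that ring the carbon bearing fluorine is separated by one ring carbon from the carbon bearing C2. The members differ in one place, the group on C5. That group stands directly on an atom that takes a new bond. Counted through the ring oxygen, its attached atom lies three bonds from C8, the other reacting carbon, and C8 carries a hydrogen in every member. The ethyl member is drawn above. The other furans are the methoxy compound `CO[c:5]1[cH:6][cH:9][cH:8]o1`, the methylthio compound `CS[c:5]1[cH:6][cH:9][cH:8]o1`, the chloro compound `Cl[c:5]1[cH:6][cH:9][cH:8]o1` and the bromo compound `Br[c:5]1[cH:6][cH:9][cH:8]o1`. As drawn, they fall into three sorts by the atom bonded to C5. The ethyl member joins C5 to a carbon atom at the start of a chain of two. The methoxy and methylthio members join C5 to an oxygen atom and a sulfur atom, each of which carries a methyl group. The chloro and bromo members join C5 to a halogen atom that carries nothing further. Every member keeps its group: the atom bonded to C5 in the furan is still bonded to C5 in the product, where C5 has four single bonds, to the group, the ring oxygen, C6 and C2.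

What is open can be put as questions. How high is the barrier for each member, and how far apart do the five lie? Does the reaction energy go along with the barrier? What does the transition state look like in the charges and in the two new bonds?

In what follows, unless something else is named, barriers are counted from the separated molecules and given in electronic energy, in the gas phase, at ωB97M-V/def2-TZVP//B3LYP-D3(BJ)/def2-SVP. A natural pair to open with is one that differs in the atom on C5: the barrier in electronic energy above the separated molecules at ωB97M-V/def2-TZVP//B3LYP-D3(BJ)/def2-SVP in the gas phase for the methoxy member, 24.2 kcal/mol, is higher than that for the ethyl member, 23.1 kcal/mol. The two halogen members form the next pair: the barrier in electronic energy above the separated molecules at ωB97M-V/def2-TZVP//B3LYP-D3(BJ)/def2-SVP in the gas phase for the chloro member, 23.0 kcal/mol, and that for the bromo member, 22.9 kcal/mol, are about the same. That leaves one member, with a barrier of 23.9 kcal/mol in electronic energy above the separated molecules at ωB97M-V/def2-TZVP//B3LYP-D3(BJ)/def2-SVP in the gas phase for the methylthio member. Over all five, the calculation finds a range of 1.3 kcal/mol between the lowest and the highest value of the barrier in electronic energy above the separated molecules at ωB97M-V/def2-TZVP//B3LYP-D3(BJ)/def2-SVP in the gas phase in the series.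

Does the reaction energy go along with the barrier here? In rising order of the reaction energy in electronic energy between the separate, relaxed molecules of the two sides at ωB97M-V/def2-TZVP//B3LYP-D3(BJ)/def2-SVP in the gas phase: the methoxy member, -0.4 kcal/mol; the chloro member, 0.7 kcal/mol, and the bromo member, 0.8 kcal/mol, about the same; the ethyl member, 2.0 kcal/mol, and the methylthio member, 2.5 kcal/mol, about the same.

The next place to look is the transition state itself. Bond orders are Wiberg bond orders in the IAO basis and charges are IAO charges, at B3LYP-D3(BJ)/def2-SVP. C5 bears the group that varies, and it is also one end of a new bond. What charge does it carry in each member? In rising order of the charge on C5 at the transition state: the methylthio member, 0.04 e; the bromo member, 0.08 e; the chloro member, 0.13 e; the ethyl member, 0.18 e; the methoxy member, 0.35 e. What of C2, the aldehyde carbon at the other end of that bond? The saddle points carry 0.11 e on C2 at the transition state of the ethyl member and 0.09 e on C2 at the transition state of the methoxy member. Next to these stand 0.11 e on C2 at the transition state of the methylthio member, 0.12 e on C2 at the transition state of the chloro member and 0.12 e on C2 at the transition state of the bromo member.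

Where on the path does the saddle point lie? The transition state is central in all five members. How far have the two new bonds come there, group by group? C5-C2 has covered 61% of the way to its product bond order at the transition state of the ethyl member, and C8-O3 has covered 47% of the way to its product bond order. The two members with a methyl-bearing atom on C5 come next. C5-C2 has covered 57% of the way to its product bond order at the transition state of the methoxy member, and C8-O3 has covered 48% of the way to its product bond order. In the same way, C5-C2 has covered 58% of the way to its product bond order at the transition state of the methylthio member, and C8-O3 has covered 51% of the way to its product bond order. The two halogen members remain. C5-C2 has covered 58% of the way to its product bond order at the transition state of the chloro member, and C8-O3 has covered 47% of the way to its product bond order. Likewise, C5-C2 has covered 58% of the way to its product bond order at the transition state of the bromo member, and C8-O3 has covered 48% of the way to its product bond order.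

A distance gives a second view of the bond to oxygen. What separates C8 from O3 at the saddle point in each member? The optimised geometries show a C8-O3 distance of 1.92 Å at the transition state of the ethyl member and a C8-O3 distance of 1.92 Å at the transition state of the chloro member. Beside them stand a C8-O3 distance of 1.91 Å at the transition state of the methoxy member and a C8-O3 distance of 1.90 Å at the transition state of the bromo member. The remaining geometry has a C8-O3 distance of 1.87 Å at the transition state of the methylthio member.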